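In `O[CH:9]=[O:4].N/[N:3]=[CH:5]\O>>N[N:3]1[CH:9](O)[O:4][CH:5]1O`, the bonds to be made are N3-C9 and C5-O4, and the double bonds to be opened are C9-O4 and C5-N3. A class here gathers steps in which the same bonds change; in this step a carbon-nitrogen bond forms, a carbon-oxygen bond forms, a carbon-nitrogen double bond becomes a single bond and a carbon-oxygen double bond becomes a single bond; its fellow members are steps that start from two molecules, from a public data set, recomputed here. Of a structure only the changing bonds, and which of them have an atom in common, decide on membership; 9 non-hydrogen atoms is the largest member's size. Formic acid, `[O:4]=[CH:9]O`, supplies C9 and O4. Its carbon C9 carries one hydrogen and a hydroxyl group beside the double bond to O4, and O4 bears nothing else. The other reactant, `N/[N:3]=[CH:5]\O`, is an open chain of four non-hydrogen atoms: an amino group on N3, the double bond from N3 to C5, and a hydroxyl group on C5, which also carries one hydrogen. N3 has no hydrogen of its own. Each reactant brings one double bond between carbon and a heteroatom, and the pairing is crosswise: N3 bonds to the carbon of formic acid, and the oxygen O4 of formic acid bonds to C5. At the saddle point the reacting atoms form a ring of four atoms. The product, `N[N:3]1[CH:9](O)[O:4][CH:5]1O`, holds a new saturated ring of four atoms with O4 as its one oxygen; N3 now bears the amino group and two ring carbons, while C9 and C5 each bear a hydroxyl group and a hydrogen. Gas phase, electronic energies, barriers from the separated molecules; the geometries come from B3LYP-D3(BJ)/def2-SVP. This step's barrier reads 38.3 kcal/mol at M06-2X/def2-TZVP and 37.2 kcal/mol at ωB97M-V/def2-TZVP, a move by -1.1 kcal/mol. For that change the class's median is -1.5 kcal/mol over 88 steps computed alike; eight of ten lie between -2.3 kcal/mol and -0.9 kcal/mol; this step lies inside that span. For a next step of this class computed alike, add the class's median to its barrier at M06-2X/def2-TZVP and allow 0.8 kcal/mol either way for the barrier at ωB97M-V/def2-TZVP: of the steps counted, eight of ten or more bear that out. Left as it stands, this step's 38.3 kcal/mol at M06-2X/def2-TZVP lies 1.1 kcal/mol from its barrier at ωB97M-V/def2-TZVP; the sum with the median, 36.8 kcal/mol, is 0.4 kcal/mol off, within the allowance. This step is itself among the 88 steps counted.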